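We begin at the reactant end of the path, with the whole step as drawn on the board: `C[C:9](=[CH2:6])[C-:3](c1cccnc1)[N+:4](C)=[CH2:8]>>C[C:9]1=[C:3](c2cccnc2)[N:4](C)[CH2:8][CH2:6]1`.

As drawn, from left to right, this step is a 1,5-electrocyclisation of a C-vinyl azomethine ylide.

Let us read the left-hand side atom by atom. C3 carries the formal negative charge and a pyridine ring. Its neighbour N4 carries the formal positive charge and a methyl group, and a double bond links N4 to the methylene end C8. On the other side of C3 stands C9, which bears a methyl group of its own and is double-bonded to a second methylene end, C6. The chain therefore runs C6, C9, C3, N4, C8, with a methylene carbon at each end.

Now the right-hand side. The product holds a five-membered ring with one nitrogen atom in it. The new bond is C8-C6, and it joins the two methylene ends. C3-C9 rises to a double bond. N4-C8 drops to a single bond, and C9-C6 drops to a single bond. Both formal charges are gone on this side.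

Let us fix our terms for the walk along the path: what follows is electronic energy at B3LYP-D3(BJ)/def2-SVP in the gas phase, with each barrier counted from the minimum at the reactant end of the path, wherever nothing else is named. For the bonds, by bond order is meant the Wiberg bond order in the IAO basis. The path has a single stage.

Our eyes stay on C6 and C8, the two methylene ends. How far apart do they stand at our opening point? 1% into the stretch of the path in which the bonds change, the electronic energy at B3LYP-D3(BJ)/def2-SVP in the gas phase stands at 5.5 kcal/mol above the minimum at the reactant end of the path; C8-C6 is 2.76 Å long (bond order 0.19).

The pass comes next, and C6 and C8 remain the atoms to watch. Where does the transition state lie? The transition state comes at 29% of the stretch of the path in which the bonds change.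

How high is this pass? In the calculation it amounts to an 8.6 kcal/mol barrier in electronic energy above the minimum at the reactant end of the path at B3LYP-D3(BJ)/def2-SVP in the gas phase. Right beside it we set an 8.7 kcal/mol barrier in electronic energy above the minimum at the reactant end of the path at ωB97M-V/def2-TZVP//B3LYP-D3(BJ)/def2-SVP in the gas phase.

How far has C8-C6 come at the transition state? At the transition state the forming bond stands at 28% of its change in bond order; under 40% counts as early and over 60% as late, so it is early; the per cent of the stretch measures something else, the place on the way.

We stay with C8-C6. At which point of the stretch does this bond stand at the middle of its change? C8-C6 is half changed at 45% of the stretch of the path in which the bonds change.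

One more point, with C6 and C8 again as the atoms to look at. How far apart do they stand now? 73% into the stretch of the path in which the bonds change, the electronic energy at B3LYP-D3(BJ)/def2-SVP in the gas phase stands at 10.3 kcal/mol below the minimum at the reactant end of the path; C8-C6 is 2.00 Å long (bond order 0.84).

At 73% of that stretch the path is not yet at its end: the energy there lies 36.0 kcal/mol above the minimum at the product end of the path. For the step as a whole the calculation arrives at a reaction energy that comes to -46.3 kcal/mol in electronic energy between the minima at the two ends of the path at B3LYP-D3(BJ)/def2-SVP in the gas phase.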